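`CN(C)C(=O)[C@@:4]1(C(F)(F)F)[CH2:6][C:5](=O)[O:3]1`

On the drawn ring, C4 carries a trifluoromethyl group and a dimethylamide group, while its ring neighbour C6 is a plain methylene: `CN(C)C(=O)[C@@:4]1(C(F)(F)F)[CH2:6][C:5](=O)[O:3]1>>CN(C)C(=O)[C:4](C(F)(F)F)=[CH2:6].O=[C:5]=[O:3]`. The step drawn here, read from left to right, is a loss of carbon dioxide from a beta-lactone ([2+2] cycloreversion to an alkene). A synthetic chemist reads the left side as one molecule built on a four-membered ring of C4, C6, C5 and O3. C5 is the ring's carbonyl carbon, with its second oxygen outside the ring. O3 is the ring oxygen, bonded to both C4 and C5. C4 is the one stereocentre in the drawing. The right side holds two separate molecules. One is the alkene `[CH2:6]=[C:4](C(=O)N(C)C)C(F)(F)F`, and the other is carbon dioxide, `O=[C:5]=[O:3]`. Two bonds break, C6-C5 and C4-O3, and these are the ring bonds that lie opposite each other. The ring atoms part as two pairs: C4 and C6 go into the alkene, and C5 and O3 go into the carbon dioxide. C6-C4 rises to a double bond, with the trifluoromethyl and dimethylamide groups both on the C4 end and C6 as the methylene end. O3-C5 also rises to a double bond, which gives C5 a double bond to each of its two oxygens. C4 has three neighbours on the right side, and the drawing of the alkene has no stereocentre.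

The class is one in which one molecule becomes two; the level is B3LYP-D3(BJ)/def2-SVP in the gas phase, for geometries and harmonic frequencies too; a reaction energy here is the product side's energy less the reactant side's, taken between the separate, relaxed molecules of the two sides. This step has an electronic reaction energy of -8.3 kcal/mol; with zero-point energy it stands at -11.0 kcal/mol: a correction of -2.7 kcal/mol. Zero-point energy is what vibrations hold even at absolute zero; one molecule ends as two, so some vibrations have turned into free motion, and the product side holds less zero-point energy. Whatever the class, over 8,144 computed steps in which one molecule becomes two, the largest with 24 non-hydrogen atoms, the correction has a median of -3.8 kcal/mol, and four in five lie between -5.0 kcal/mol and -2.4 kcal/mol; without a class to go by, the estimate is the electronic reaction energy less 3.8 kcal/mol, give or take 1.4 kcal/mol. -2.6 kcal/mol is the median correction of 172 counted steps of this one class; four in five of them lie from -3.2 kcal/mol to -2.3 kcal/mol; the step told here stands inside that range. To estimate the reaction energy with zero-point energy of a further step of this class, take 2.6 kcal/mol off its electronic reaction energy and allow 0.6 kcal/mol, as far as that range reaches from the median; a margin here is on the correction alone, not on the reaction energy's own accuracy. Here the rule by the count of molecules yields -12.1 kcal/mol and the calculation -11.0 kcal/mol: a gap of 1.1 kcal/mol, inside that rule's margin of 1.4 kcal/mol. The class's rule yields -8.3 kcal/mol less 2.6 kcal/mol, that is -10.9 kcal/mol, and leaves 0.1 kcal/mol to the computed -11.0 kcal/mol: inside the class's margin of 0.6 kcal/mol; here the class's rule comes nearer.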